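As a bench chemist I begin with the drawing: `O(c1c(C)c2[C:5](OC(c2c(c1)OC)=O)=[CH2:2])C.C1CCCC[CH:3]1>>O(c1c2C(O[C:5](c2c(c(OC)c1)C)[CH2:2][CH:3]1CCCCC1)=O)C`. On the left, C2 is a terminal methylene carbon with two hydrogens, double-bonded to C5. C5 carries a ring oxygen and is joined directly to the benzene ring. The ring holding the ester group is five-membered. The benzene ring also carries two methoxy groups and a methyl group, and that methyl sits on the ring carbon next to the one bearing C5. C3, the radical carbon of the cyclohexyl radical, has one hydrogen and two ring carbons on it. The change drawn is an addition of a carbon radical to the methylene carbon of a vinyl arene.

Comparing the two sides of the drawing, C2-C3 is the one new bond, and C2-C5 drops to a single bond. On the right, C5 is drawn with no hydrogen and three bonds: to oxygen, to the benzene ring and to C2. No bond within the cyclohexyl ring or the ester group changes in the drawing.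

How close do the two carbons have to come? The saddle point has C2-C3 measuring 2.38 Å at the saddle point, and the product has C2-C3 of length 1.55 Å at the path's product end. What about the old double bond? The three structures give a C2-C5 separation of 1.33 Å at the path's start, C2-C5 measuring 1.35 Å at the transition state and C2-C5 measuring 1.48 Å at the product end.

How high is the climb? For the energies, barriers start from the complex of both partners, as gas-phase electronic energy. The source of the energies and structures is the neural network potential OrbMol v2. The calculation puts this step at a barrier that comes to 7.6 kcal/mol. And where does the step finish? The two sides differ by a -29.7 kcal/mol reaction energy from one end of the path to the other. One arrangement and conformer of the partners was followed, and a lower one is not ruled out. The potential was built to copy ωB97M-V with def2-TZVPD.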